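Question: for the step `N#Cc1ccc(-c2cc[n:8][c:9]([N:3]=[N+:2]=[N-:1])c2)cc1>>N#Cc1ccc(-c2cc[n:8]3[c:9](c2)[n:3][n:2][n:1]3)cc1`, which bonds change at the reacting atoms, and how high is the barrier? The reactant is a pyridine whose ring nitrogen, N8, bears no substituent and no formal charge. Directly next to N8 stands the ring carbon C9, which carries the azide group, bound through N3. The azide group runs N3, N2, N1 as a chain, with N1 at its free end; as drawn, N2 bears a formal positive charge and N1 a formal negative one. Beyond C9 lies one unsubstituted ring carbon, and then the ring carbon opposite N8, which bears a phenyl ring with a cyano group on its far para position. Neither the phenyl ring nor the cyano group is bonded to a labelled atom, and both stand unchanged in the product. Count along the chain from the ring nitrogen through the ring carbon and the three azide nitrogens: that makes five atoms, so joining the two ends closes a five-membered ring. The product as drawn has this ring, made of four nitrogens and one carbon and fused to the six-membered ring along the bond between the ring nitrogen and its carbon neighbour. N8, bonded to two ring neighbours in the reactant, has three neighbours in the product, and the product carries no formal charges. Reactant and product are isomers: no atom leaves and none comes in, one bond forms and none breaks, and the whole step is a ring closure within one molecule. Energies are electronic, at B3LYP-D3(BJ)/def2-SVP; the barrier is counted from the minimum at the reactant end of the path; each number in a solvent rests on single points at the gas-phase geometries and is set against the gas phase; 0.5 kcal/mol or less counts as about the same. The calculation finds a barrier of 20.9 kcal/mol in the gas phase. The conductor-like model lowers the barrier by 1.6 kcal/mol in acetonitrile and lowers it by 0.8 kcal/mol in toluene. SMD lowers the barrier by 2.4 kcal/mol in acetonitrile and lowers it by 1.5 kcal/mol in toluene. For acetonitrile SMD leaves the barrier 0.8 kcal/mol below the conductor-like model's, the larger of the two gaps between the models. By charge is meant the IAO charge. The labelled atoms are the three azide nitrogens N1, N2 and N3, the ring nitrogen N8 and the ring carbon C9; at them the new bond N8-N1 forms, C9-N3 gains double-bond character, and N2-N1 gives up bond order. The labelled atoms bear 0.36 e less charge, whatever its sign, at the transition state than at the reactant end of the path. Take 100 steps computed alike whose labelled atoms bear over 0.10 e less charge, signs aside, at the transition state: acetonitrile in the conductor-like model lowers the barrier in 31 of them, leaves it about the same in 35 and raises it in 34; this step is among the 31 with the lower barrier; in SMD acetonitrile lowers this step's barrier.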